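What does this step cost, `C(/c1c(=O)c2cc(ccc2oc1)C)=N\c1cc(c[c:5]c1OC[CH:6]=[CH2:3])F>>c1(/C=N/c2cc(F)c[c:5]3c2OC[CH:6][CH2:3]3)coc2c(cc(cc2)C)c1=O`, and how far apart do the reacting carbons stand at the transition state?

Let's begin with the drawn structures. C5 is the ring carbon that bears the radical, and its neighbour in the ring carries the allyloxy group. The next ring carbon along carries the imine nitrogen. C6 is the inner alkene carbon, bonded to the methylene on the oxygen, and C3 is the terminal alkene carbon. The new bond is C3-C5, and C3-C6 becomes a single bond. In the product the radical centre sits on C6.

The reaction is a six-membered ring closure by an aryl radical onto an allyl group.

From these structures the forecaster reasoned that aryl radicals would be very reactive and that the transition state should be early, with a long forming bond. It expected addition at a terminal alkene carbon to be intrinsically easy. The forecaster thought the short tether would add a cost in reaching the radical orbital. It reasoned that freezing the rotations in the tether would add an entropic penalty to the free energy. It expected the ring to pull the atoms slightly tighter than in an open addition.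

Now for your second question. The calculated geometry shows a C3-C5 length of 2.33 Å at the transition state and a C3-C6 distance of 1.34 Å at the transition state. Set that beside a C3-C6 separation of 1.32 Å at the reactant end. As to the forming bond, the blind forecast of 2.31 Å for C3-C5 in the transition structure ended up 0.02 Å too short.

Now the energies, and here is the setting: gas-phase free energy (1 atm, 298 K, low modes after Grimme), with barriers measured from the reactant-side minimum. The neural network potential OrbMol v2 gave both energies and geometries.

How high is the barrier? The calculation returns a barrier of 7.4 kcal/mol. The blind forecast of 9.0 kcal/mol for the barrier lay 1.6 kcal/mol too high. The path was traced from a single initial conformer.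

Where does the step finish? It comes out with a reaction energy that comes to -37.2 kcal/mol between the minima at either end. The new ring shows a C3-C5 separation of 1.51 Å at the product end and a C3-C6 distance of 1.48 Å at the product end of the path. The potential was fitted to ωB97M-V/def2-TZVPD.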